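`CCS/[CH:2]=[CH:7]/[CH:5]=[CH2:9].C[C:3]#[C:8]C#N`

Start with the ring: six reacting atoms, C2, C7, C5, C9, C8 and C3, in the step `CCS/[CH:2]=[CH:7]/[CH:5]=[CH2:9].C[C:3]#[C:8]C#N>>CCS[C@H:2]1[CH:7]=[CH:5][CH2:9][C:8](C#N)=[C:3]1C`. As drawn, from left to right, this step is a Diels-Alder reaction with an alkyne as the dienophile. Reading the drawing: C9-C8 forms and joins the methylene end of the diene to the carbon with the cyano group. C2-C3 forms and joins the sulfur-bearing carbon to the carbon with the methyl group. C9-C5 and C7-C2 each drop to a single bond, and C5-C7 rises to a double bond. C8-C3 goes from triple in the alkyne to double in the six-membered ring of the product.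

What is the barrier of this step? One saddle point, but how many numbers can be quoted for it, and which kind of energy and which zero belongs to each?

Baseline for these notes: energies are given in electronic energy at ωB97M-V/def2-TZVP//B3LYP-D3(BJ)/def2-SVP in the gas phase and a barrier is counted from the separated molecules, unless something else is named. My reference number is a barrier of 22.9 kcal/mol above the separated molecules, in electronic energy at ωB97M-V/def2-TZVP//B3LYP-D3(BJ)/def2-SVP in the gas phase.

Now through the kinds of energy, one at a time. Zero-point energy comes in next, with a barrier of 24.2 kcal/mol above the separated molecules, in electronic energy with zero-point energy at ωB97M-V/def2-TZVP//B3LYP-D3(BJ)/def2-SVP in the gas phase. The barrier, counted from the separated molecules, rises by 1.3 kcal/mol when electronic energy with zero-point energy takes the place of electronic energy at B3LYP-D3(BJ)/def2-SVP in the gas phase.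

The enthalpy of activation is the enthalpy difference between the transition state and the starting point of the count. For this saddle point the calculation has a barrier of 23.5 kcal/mol above the separated molecules, in enthalpy at ωB97M-V/def2-TZVP//B3LYP-D3(BJ)/def2-SVP in the gas phase. The barrier, counted from the separated molecules, moves by 0.6 kcal/mol when enthalpy takes the place of electronic energy at B3LYP-D3(BJ)/def2-SVP in the gas phase: the two values count as about the same.

Free energy is the next stop, where the step shows a barrier of 36.4 kcal/mol above the separated molecules, in free energy (harmonic, 1 atm) at ωB97M-V/def2-TZVP//B3LYP-D3(BJ)/def2-SVP in the gas phase. The barrier, counted from the separated molecules, rises by 13.5 kcal/mol when free energy (harmonic, 1 atm) takes the place of electronic energy at B3LYP-D3(BJ)/def2-SVP in the gas phase. A different treatment of the low modes gives a barrier of 37.0 kcal/mol above the separated molecules, in free energy (low modes after Grimme, 1 atm) at ωB97M-V/def2-TZVP//B3LYP-D3(BJ)/def2-SVP in the gas phase. Then the standard state. The harmonic count turns into a barrier of 34.5 kcal/mol above the separated molecules, in free energy (harmonic, 1 M) at ωB97M-V/def2-TZVP//B3LYP-D3(BJ)/def2-SVP in the gas phase. The count with the low modes treated after Grimme turns into a barrier of 35.1 kcal/mol above the separated molecules, in free energy (low modes after Grimme, 1 M) at ωB97M-V/def2-TZVP//B3LYP-D3(BJ)/def2-SVP in the gas phase.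

Every number so far starts from the separated molecules. Where else can the count start? The two partners also form a complex at the reactant end of the path, a minimum of its own. From that complex the step shows a barrier of 25.0 kcal/mol above the complex of the two partners, in electronic energy at ωB97M-V/def2-TZVP//B3LYP-D3(BJ)/def2-SVP in the gas phase. The enthalpy count from there is a barrier of 24.2 kcal/mol above the complex of the two partners, in enthalpy at ωB97M-V/def2-TZVP//B3LYP-D3(BJ)/def2-SVP in the gas phase. One free-energy count from there is a barrier of 28.1 kcal/mol above the complex of the two partners, in free energy (low modes after Grimme, 1 M) at ωB97M-V/def2-TZVP//B3LYP-D3(BJ)/def2-SVP in the gas phase.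

How far apart do the two zeros lie? Counted from the complex of the two partners the barrier in electronic energy at B3LYP-D3(BJ)/def2-SVP in the gas phase is 4.1 kcal/mol higher than counted from the separated molecules. One caution: in a basis of this size each partner borrows the other's basis functions once the two are close, which lowers the complex and the transition state by a few kcal/mol against the separated molecules (basis-set superposition).

What remains is where the step leads. The step has a reaction energy that comes to -55.6 kcal/mol between the minima at the two ends of the path, in electronic energy at B3LYP-D3(BJ)/def2-SVP in the gas phase. The path shows a reaction energy that comes to -58.6 kcal/mol between the minima at the two ends of the path, in electronic energy at ωB97M-V/def2-TZVP//B3LYP-D3(BJ)/def2-SVP in the gas phase.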